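Two bonds have to change in `FC(F)(F)S[C:9]([O:4][CH2:6][CH:3]=[CH2:7])=[S:5]>>FC(F)(F)S[C:9](=[O:4])[S:5][CH2:7][CH:3]=[CH2:6]`. S5-C7 forms. O4-C6 breaks. The reactant is an O-allyl xanthate. Its central carbon C9 carries three heteroatoms: the thione sulfur S5 by a double bond, the oxygen O4 by a single bond, and a second sulfur by a single bond. That second sulfur bears the trifluoromethyl group, which stands outside the reacting atoms, one sulfur away from C9. O4 bears the allyl chain through its methylene carbon C6; C6 is joined to the methine carbon C3, and C3 is joined by a double bond to the terminal methylene carbon C7. The chain carries hydrogens alone. At the saddle point S5, C9, O4, C6, C3 and C7 form a ring of six atoms in a boat shape. In that ring C9-O4 rises to a double bond and S5-C9 drops to a single bond; C6-C3 rises to a double bond and C3-C7 drops to a single bond. The product is the S-allyl isomer, a thiolo compound: C9 is now a carbonyl carbon between two sulfur atoms, S5 bears the allyl chain at C7, and C6 is the new terminal methylene.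

We have computed 33 reactions of this reaction's class ourselves and counted them into a card (the numbers of one class's reactions, counted together); as drawn, each of them is a [3,3] rearrangement of an O-allylic thiono compound to the S-allylic thiolo compound, drawn as one step; they all start from an O-allyl xanthate whose allyl part bears no group; of each the card counts the path that passes through a boat-shaped saddle point. All energies here are electronic, at ωB97M-V/def2-TZVP//B3LYP-D3(BJ)/def2-SVP in the gas phase, and a barrier is measured from the minimum at the reactant end of the path. The card's barriers have a median of 30.0 kcal/mol; eight of ten lie between 27.8 kcal/mol and 31.2 kcal/mol. On its own members, one left out at a time, the card's estimate errs by 1.2 kcal/mol on the mean and stays within two kcal/mol for 85% of them. Estimated from the other members alone, this reaction's barrier is 30.0 kcal/mol. 27.7 kcal/mol is the barrier from this reaction's own calculation. That lies at the lower edge of the span of the card's middle eight tenths, within 0.1 kcal/mol of that end. The estimate stands 2.3 kcal/mol too high, which is larger than the 1.2 kcal/mol that the card errs by on the mean. At the saddle point, S5-C7 measures 2.58 Å to 2.69 Å in eight of ten of the card's reactions, 2.60 Å by the card's estimate and 2.70 Å in the calculation; O4-C6 measures 1.90 Å to 1.93 Å in eight of ten of the card's reactions, 1.90 Å by the card's estimate and 1.93 Å in the calculation.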